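`FC(F)(F)c1cn[c:8]([N:6]=[N+:4]=[N-:5])[n:3]c1`

Bonds to make and break, for later me: one to make, N3-N5 forms, joining a ring nitrogen to the far end of the azide. None to break outright. C8-N6 gains double-bond character. The whole change, labels on: `FC(F)(F)c1cn[c:8]([N:6]=[N+:4]=[N-:5])[n:3]c1>>FC(F)(F)c1cn[c:8]2[n:6][n:4][n:5][n:3]2c1`.

The starting molecule is `[N-]=[N+]=Nc1ncc(C(F)(F)F)cn1`, a pyrimidine ring carrying an azide group and a trifluoromethyl group. Labelled, it reads `FC(F)(F)c1cn[c:8]([N:6]=[N+:4]=[N-:5])[n:3]c1`. Walk round it. C8 is the ring carbon between the two ring nitrogens. N3 is one of those nitrogens, and the other has no label; as drawn the two are equivalent. The azide chain hangs on C8: N6 is bound to C8, N4 is the middle atom with the formal plus charge, and N5 is the end atom with the formal minus charge. Next to N3 on its other side stands a hydrogen-bearing ring carbon, and the atom after that is the ring carbon with the trifluoromethyl group. So that group sits across the ring from C8, on no reacting atom and next to none.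

The product is `FC(F)(F)c1cnc2nnnn2c1`, labelled `FC(F)(F)c1cn[c:8]2[n:6][n:4][n:5][n:3]2c1`. One molecule goes in and one comes out, with the same atoms. It has two fused rings now: the original six-membered ring and a new five-membered ring made of one carbon and four nitrogens. Going round the new ring, the atoms are C8, N6, N4, N5, N3, and C8 and N3 belong to both rings. The azide chain has become part of the ring, with all three of its nitrogens as ring atoms. The trifluoromethyl group stays on its carbon in the six-membered ring, across from C8.

For this reaction's class there is a card, counted over 38 reactions that we computed ourselves; as drawn, each is an azide-tetrazole ring closure, and each has a path that joins its two ends; all of them start from a 2-azidopyrimidine with a group at position 5. A barrier counts from the minimum at the reactant end of the path; all energies are electronic, at ωB97M-V/def2-TZVP//B3LYP-D3(BJ)/def2-SVP in the gas phase. On the card the middle eight tenths of the barriers run from 23.9 kcal/mol to 24.5 kcal/mol, around a median of 24.2 kcal/mol. Tried on its own members, each left out in turn, the median of the others misses the calculated barrier by 0.2 kcal/mol on the mean; 100% of these estimates lie within two kcal/mol. Made without this reaction, the estimate is 24.1 kcal/mol. Calculated, the barrier is 24.4 kcal/mol. Against the card's middle eight tenths this barrier lies at the span's upper edge. The estimate is 0.3 kcal/mol too low; this miss is about as large as the card's mean error, 0.2 kcal/mol. At the saddle point, N3-N5 measures 1.93 Å to 1.94 Å in eight of ten of the card's reactions, 1.93 Å by the card's estimate and 1.93 Å in the calculation. The saddle point is early, judged by how far the bond changes have come.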